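On seeing the two structures, the forecaster thought of a ring closure in which four carbons of one molecule would meet two of the other. The molecules can be named at once: partner A is `[CH2:6]=[CH:2][C:7](=[CH2:8])Br`, which bears C2, C6, C7 and C8, and partner B is `CC(=O)/[CH:1]=[CH:9]/Cl`, which bears C1 and C9. As drawn, C6-C1 forms and C8-C9 forms. The product `CC(=O)[C@H:1]1[CH2:6][CH:2]=[C:7](Br)[CH2:8][C@@H:9]1Cl` holds a six-membered ring that bears the acetyl group on C1, the chlorine on C9 and the bromine on C7.

The forecaster reasoned that the acetyl group would polarise its alkene, so that C9 should be the more electrophilic of the two carbons. It reasoned that the bromine on C7 would raise the orbital coefficient at the neighbouring terminus, so that C8 should be the more nucleophilic end of the four-carbon unit. From this pairing the forecaster expected C8-C9 to be the shorter of the two new contacts at the saddle point. The chlorine on C9 was thought to resist close approach, so the difference between the two lengths was expected to stay moderate. For the barrier, the forecaster assumed that the conjugated carbonyl group would keep the alkene activated, but that the exo arrangement and the chlorine would each add some cost. It therefore expected a barrier somewhat above that of an unsubstituted pair of the same kind. The forecaster pictured both new bonds as still long and the shift of the double bonds as incomplete, and it concluded that the saddle point should lie early.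

The discussion now turns to the optimised saddle point, an exo structure in which the reacting atoms form a ring of six atoms. Its geometry has C6-C1 at 2.46 Å at the transition state. On this contact, the forecast of 2.43 Å for C6-C1 is 0.03 Å shorter than the calculated value and counts as a hit. The other new contact appears as C8-C9 at 2.09 Å. The forecast of 2.13 Å for C8-C9 is 0.04 Å longer than the calculated value and counts as a hit.

How far each bond has come requires a definition: charges are IAO charges and bond orders are Wiberg bond orders in the IAO basis, at B3LYP-D3(BJ)/def2-SVP. In these terms C6-C1 stands at 27% of its change in bond order at the transition state, and C8-C9 stands at 44% of its change in bond order. Over the pair, on average the two forming bonds stand at 35% of their change in bond order. As to where the saddle point lies along the change, the blind forecast that the transition state would be early holds: the transition state is early.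

The height of the saddle point remains. By convention, energies are given in electronic energy at ωB97M-V/def2-TZVP//B3LYP-D3(BJ)/def2-SVP in the gas phase, unless something else is named, and a barrier is counted from the separated molecules. Across the functionals applied to the same geometries, the barrier in electronic energy above the separated molecules in the gas phase, always with the saddle point and the minima on both sides as optimised at B3LYP-D3(BJ)/def2-SVP, comes to 10.8 kcal/mol at B3LYP-D3(BJ)/def2-SVP, 17.0 kcal/mol at M06-2X/def2-TZVP, 9.2 kcal/mol at PBE0-D3(BJ)/def2-SVP, 12.1 kcal/mol at PBE0-D3(BJ)/def2-TZVP and 17.7 kcal/mol at ωB97M-V/def2-TZVP. Against the last of these values, the blind forecast of 20.5 kcal/mol for the barrier in electronic energy above the separated molecules at ωB97M-V/def2-TZVP//B3LYP-D3(BJ)/def2-SVP in the gas phase lies 2.8 kcal/mol over the calculated value.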